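What the forecaster can see is the drawing and the list of bonds that change; what it cannot see is any number from the calculation. We put the same drawing on the board: `FC(F)(F)[CH:7]=[CH2:10].C1CC1[C:8](=[O:4])[O:3][OH:1]>>FC(F)(F)[C@@H:7]1[CH2:10][O:1]1.C1CC1[C:8]([OH:4])=[O:3]`. As drawn, from left to right, this step is an epoxidation of an alkene by a peracid (the Prilezhaev reaction). Partner A is `[CH2:10]=[CH:7]C(F)(F)F`, which bears C7 and C10, and partner B is `[O:4]=[C:8]([O:3][OH:1])C1CC1`, which bears O1, H1, O3, O4 and C8.

Let us read the drawing slowly. Partner A carries a trifluoromethyl group on C7, and C10 is its methylene end. Partner B carries a cyclopropyl group on C8. C8 holds O4 by a double bond and O3 by a single bond, and O3 is joined to O1, which bears H1. The drawing says that C10-O1, C7-O1 and H1-O4 form while O1-O3 and O1-H1 break. On the right of the arrow, O3-C8 rises to a double bond, and C8-O4 and C7-C10 each drop to a single bond.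

The forecaster reasoned that the alkene would act as the nucleophile toward O1. It reasoned that the trifluoromethyl group on C7 would deplete the pi system and leave a poor partner. The barrier should therefore sit above that of a simple alkyl-substituted alkene. The forecaster concluded that a poor alkene and a synchronous step would balance in a central transition state. The forecaster expected O1-O3 to be stretched from its normal single-bond length. It expected the proton transfer to lag behind the oxygen transfer, so that H1-O4 would shorten while H1 had still not left O1.

Now we go to the calculation. What does it say of O1-O3? Partner B starts out with O1-O3 measuring 1.43 Å at the reactant end of the path, and next comes O1-O3 measuring 1.86 Å at the transition state. The forecast of 1.90 Å for O1-O3 is 0.04 Å longer than the calculated value and counts as a hit.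

We move along to the oxygen that receives the proton. Here the optimised structure has H1-O4 measuring 1.51 Å. The forecast of 1.45 Å for H1-O4 is 0.06 Å shorter than the calculated value and counts as a hit. On the donor side, partner B opens with O1-H1 measuring 0.99 Å at the reactant end of the path, and next comes O1-H1 measuring 1.04 Å at the transition state. What about the two alkene carbons? C10-O1 at the transition state, 2.15 Å, is longer than C7-O1, 1.86 Å. Beside these stand C10-O1 measuring 1.44 Å at the product end of the path and C7-O1 measuring 1.42 Å.

We turn from distances to the bonding. The charges are IAO charges and the bond orders are of Wiberg's kind, in the IAO basis, at B3LYP-D3(BJ)/def2-SVP. The two breaking bonds show O1-O3 with a bond order of 0.50 at the transition state and O1-H1 with a bond order of 0.65. The bond order of C10-O1 at the transition state, 0.32, is smaller than that of C7-O1, 0.42, and the bond order of H1-O4 at the transition state, 0.21, is smaller than that of C7-O1, 0.42. How far has each bond come? O1-O3 has made 49% of its change in bond order at the transition state, and C7-O1 has made 46% of its change in bond order. For the other three, C10-O1 has made 35% of its change in bond order, H1-O4 has made 20% of its change in bond order and O1-H1 has made 19% of its change in bond order. On average the several forming and breaking bonds stand at 34% of their change in bond order. The blind forecast that the transition state would be central does not hold: this is an early transition state. Along the path the bonds change in one stage.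

Now the energies. Unless the sentence names something else, read every energy as electronic energy at ωB97M-V/def2-TZVP on geometries from B3LYP-D3(BJ)/def2-SVP in the gas phase and every barrier as measured from the complex of the two partners. For the step as a whole we have a reaction energy of -53.2 kcal/mol at ωB97M-V/def2-TZVP//B3LYP-D3(BJ)/def2-SVP in the gas phase, in electronic energy, between the minima at the two ends of the path.

Next we pull the saddle point apart into its two partners. The electronic distortion energy of partner A at B3LYP-D3(BJ)/def2-SVP in the gas phase, 2.9 kcal/mol, is smaller than that of partner B, 29.6 kcal/mol. Between those two shapes the calculation finds an electronic interaction energy of -14.0 kcal/mol between the two distorted partners at the transition state at B3LYP-D3(BJ)/def2-SVP in the gas phase. The 2.9 kcal/mol of electronic energy to distort partner A, the 29.6 kcal/mol of electronic energy to distort partner B and the electronic interaction energy of -14.0 kcal/mol between them add up to the barrier of 18.5 kcal/mol in electronic energy above the separated molecules at B3LYP-D3(BJ)/def2-SVP in the gas phase.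

The last number on the board is a barrier of 35.1 kcal/mol at ωB97M-V/def2-TZVP//B3LYP-D3(BJ)/def2-SVP in the gas phase, in electronic energy, above the complex of the two partners. The blind forecast of 22.0 kcal/mol for the barrier in electronic energy above the complex of the two partners at ωB97M-V/def2-TZVP//B3LYP-D3(BJ)/def2-SVP in the gas phase lies 13.1 kcal/mol under the calculated value.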